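Notes to self on the ring closure between `CC(=O)[N-:6][N+:1](C)=[CH2:4]` and `O=[N+]([O-])[CH:2]=[CH2:8]`. Two bonds have to be made: C4-C8 forms and N6-C2 forms. Nothing is marked as breaking outright. C4-N1, drawn double in the ylide partner, drops to a single bond, and C8-C2, the double bond of the nitro alkene, drops to a single bond as well. The whole change, with labels, is `CC(=O)[N-:6][N+:1](C)=[CH2:4].O=[N+]([O-])[CH:2]=[CH2:8]>>CC(=O)[N:6]1[N:1](C)[CH2:4][CH2:8][C@H:2]1[N+](=O)[O-]`.

Reading the drawings. In the ylide partner C4 is a terminal methylene carbon, double-bonded to N1, which carries a methyl group and the formal positive charge. N6 sits next to N1, carries the formal negative charge and bears the acetyl group. In the alkene partner C8 is the terminal methylene carbon and C2 carries the nitro group. So the carbon end of one partner meets the unsubstituted carbon of the other, and the acylated nitrogen meets the nitro-bearing carbon. The product `CC(=O)N1[C@H]([N+](=O)[O-])CCN1C` is a five-membered ring holding both nitrogens, with the formal charges on the nitrogens of the ring gone. The transition state has the endo shape.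

Questions to keep in mind while walking the path. Do the two new bonds change together or one after the other? Where along the bond changes does the transition state lie? How high is the barrier?

Conventions, so I do not trip over them later: by bond order is meant the Wiberg bond order in the IAO basis, by charge the IAO charge. For the energies, barriers are counted from the complex of the two partners; unless something else is named they are given in electronic energy, in the gas phase, at B3LYP-D3(BJ)/def2-SVP.

Now the walk from the reactant end. At the opening stop the thing to look at is the pair of gaps that must close, the carbon-carbon one and the nitrogen-carbon one, and what the energy is there. In the calculation, 25% into the stretch of the path in which the bonds change, the electronic energy at B3LYP-D3(BJ)/def2-SVP in the gas phase stands at 6.9 kcal/mol above the complex of the two partners; C4-C8 is 2.23 Å long (bond order 0.30), N6-C2 is 2.55 Å long (0.12).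

Where is the top? On the same scale of the path, the transition state comes at 33% of the stretch of the path in which the bonds change. Its height comes out as a 7.4 kcal/mol barrier in electronic energy above the complex of the two partners at B3LYP-D3(BJ)/def2-SVP in the gas phase. A single-point energy on the same geometries gives an 11.4 kcal/mol barrier in electronic energy above the complex of the two partners at ωB97M-V/def2-TZVP//B3LYP-D3(BJ)/def2-SVP in the gas phase.

Next, go over to the product side of the top and look again at the same two contacts, with an eye on which one already has the length of an ordinary single bond and which one is still stretched. At that stop, 75% into the stretch of the path in which the bonds change, the electronic energy at B3LYP-D3(BJ)/def2-SVP in the gas phase stands at 6.6 kcal/mol below the complex of the two partners; C4-C8 is 1.59 Å long (bond order 0.92), N6-C2 is 1.97 Å long (0.57).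

Is there any resting place between the two closures? As computed, the path has a single stage.

That leaves the sequence question from the start, and on it the bond orders speak: along the path C4-C8 changes before N6-C2.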